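We start with what is drawn: `O=C1CC[N+:3](=[CH2:1])[N-:8]1.FC(F)(F)OC[C:7]#[CH:9]>>O=C1CC[N:3]2[CH2:1][C:7](COC(F)(F)F)=[CH:9][N:8]12`. On the left stands `[CH2:1]=[N+:3]1CCC(=O)[N-:8]1`, and we read it atom by atom. C1 is a methylene end, double-bonded to N3, and N3 carries the formal positive charge. N8 is bonded to N3, carries the formal negative charge, and is also bonded to the carbonyl carbon. Two further methylene groups run from N3 round to that carbonyl carbon. The other reactant is `[CH:9]#[C:7]COC(F)(F)F`. Its C7 bears a methylene group, and that methylene leads through an oxygen to the trifluoromethyl group. Its C9 is the terminal carbon and bears a hydrogen.

As drawn, from left to right, this step is a 1,3-dipolar cycloaddition of an azomethine imine to an alkyne.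

Two bonds form in this step, C1-C7 and N8-C9. On the right, C1-N3 drops to a single bond, and C7-C9 is drawn as a double bond where the left side has a triple bond.

Now, what number belongs to the saddle point between these structures? How high does it stand, and which way does that height go each time we change the kind of energy we quote? What follows is electronic energy at ωB97M-V/def2-TZVP on geometries from B3LYP-D3(BJ)/def2-SVP in the gas phase, with each barrier counted from the separated molecules, wherever nothing else is named. For this saddle point we write down a barrier that comes to 6.4 kcal/mol above the separated molecules, in electronic energy at ωB97M-V/def2-TZVP//B3LYP-D3(BJ)/def2-SVP in the gas phase.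

We keep that structure on the board and change only the energy we quote, one kind at a time. The zero-point term comes next, and the board takes a barrier that comes to 7.7 kcal/mol above the separated molecules, in electronic energy with zero-point energy at ωB97M-V/def2-TZVP//B3LYP-D3(BJ)/def2-SVP in the gas phase. The enthalpy of activation is the difference in enthalpy between the saddle point and the separated molecules. For this kind of energy we write a barrier that comes to 7.2 kcal/mol above the separated molecules, in enthalpy at ωB97M-V/def2-TZVP//B3LYP-D3(BJ)/def2-SVP in the gas phase.

How high does the saddle point stand once we turn to free energy? The calculation places it at a barrier that comes to 21.0 kcal/mol above the separated molecules, in free energy (harmonic, 1 atm) at ωB97M-V/def2-TZVP//B3LYP-D3(BJ)/def2-SVP in the gas phase. What does the treatment of the low modes do to that entry? Here the board takes a barrier that comes to 21.6 kcal/mol above the separated molecules, in free energy (low modes after Grimme, 1 atm) at ωB97M-V/def2-TZVP//B3LYP-D3(BJ)/def2-SVP in the gas phase.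

One choice remains on our list, the standard state. With the harmonic treatment back in place, we arrive at a barrier that comes to 19.2 kcal/mol above the separated molecules, in free energy (harmonic, 1 M) at ωB97M-V/def2-TZVP//B3LYP-D3(BJ)/def2-SVP in the gas phase. With the low modes treated again, the entry is a barrier that comes to 19.7 kcal/mol above the separated molecules, in free energy (low modes after Grimme, 1 M) at ωB97M-V/def2-TZVP//B3LYP-D3(BJ)/def2-SVP in the gas phase.

Where does the step lead? The step ends at a reaction energy that comes to -53.8 kcal/mol between the minima at the two ends of the path, in electronic energy at ωB97M-V/def2-TZVP//B3LYP-D3(BJ)/def2-SVP in the gas phase. Beside it stands a reaction energy that comes to -53.9 kcal/mol between the minima at the two ends of the path, in electronic energy at B3LYP-D3(BJ)/def2-SVP in the gas phase.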